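In `CC(=O)OC[C:2](=[C:5]=[O:4])[C:10](C)=[O:9].C[CH:8]=[O:6]>>CC(=O)OC[C:2]1=[C:10](C)[O:9][C@@H:8](C)[O:6][C:5]1=[O:4]`, two bonds have to be made, O9-C8 and C5-O6, and none has to be broken.

The step drawn here, read from left to right, is a [4+2] cycloaddition of an alpha-oxoketene with a carbonyl compound to a 1,3-dioxin-4-one.

What are the two molecules? The first has C2 doubly bound to C5, and C5 doubly bound to O4: this is the ketene unit. C2 also carries an acetyl group, whose carbonyl carbon is C10 and whose carbonyl oxygen is O9, and an acetoxymethyl group. The second molecule is acetaldehyde, with C8 doubly bound to O6 and bearing a methyl group and a hydrogen.

Which drawn bonds change their order? C2-C5 drops to a single bond. O9-C10 drops to a single bond. C8-O6 drops to a single bond. C10-C2 rises to a double bond.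

What stands at the reacting atoms in the product? The drawn ring has six atoms. C5 is now an ester carbon, bound to O6 and C2 and keeping O4 as its carbonyl oxygen. C8 is a stereocentre between O9 and O6, with its methyl group and hydrogen. C10 bears a methyl group, and C2 bears the acetoxymethyl group.

The barriers told here are electronic energies, all at B3LYP-D3(BJ)/def2-SVP; the zero of every barrier is the separated molecules; no structure was relaxed in a solvent model: each such model acts on the gas-phase geometries as they are.

The barrier of this step is 2.6 kcal/mol in the gas phase, 3.9 kcal/mol in a conductor-like polarizable continuum model of toluene; the shift with the change of medium is +1.3 kcal/mol.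

With 86 steps of this class counted, a median shift of +1.4 kcal/mol is found, and a span of +0.6 kcal/mol to +1.8 kcal/mol for eight of ten; this step belongs to those counted and lies within that span.

Where a further step of this class comes in, the class's rule gives that step's barrier in the conductor-like model of toluene as the one in the gas phase plus 1.4 kcal/mol; the margin that goes with the estimate is 0.8 kcal/mol, the span's greatest distance from the median; what the margin covers is the shift's spread among the counted steps, not a model's error; with 0.8 kcal/mol of margin on 1.4 kcal/mol, eight cases of ten share the sign of the shift, while its size runs from +0.6 kcal/mol to +1.8 kcal/mol.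

On the present step 2.6 kcal/mol plus 1.4 kcal/mol comes out at 4.0 kcal/mol; the barrier computed in the conductor-like model of toluene is 3.9 kcal/mol; the two lie 0.1 kcal/mol apart, inside the margin; the barrier in the gas phase, left as it is, lies 1.3 kcal/mol from the value computed in the conductor-like model of toluene.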